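Notes to self on `F[C:6]([CH:3]=[CH2:7])=[CH2:9].C=CC(=O)[CH:5]=[CH2:8]>>C=CC(=O)[C@@H:5]1[CH2:9][C:6](F)=[CH:3][CH2:7][CH2:8]1`. Start with what is drawn. The diene `F[C:6]([CH:3]=[CH2:7])=[CH2:9]` carries a fluorine on C6, one of its two inner carbons; the other inner carbon, C3, bears only hydrogen, and the ends C7 and C9 are both methylene groups. The partner `C=CC(=O)[CH:5]=[CH2:8]` has a ketone carbonyl directly next to C5, with a spare vinyl group on the other side of that carbonyl; C8 is its methylene end. The spare vinyl group and the carbonyl appear untouched in the product `C=CC(=O)[C@H]1CCC=C(F)C1`.

Bond bookkeeping from the drawings: C7-C8 forms and C9-C5 forms. C7-C3 drops to a single bond, C6-C9 drops to a single bond, C8-C5 drops to a single bond, and C3-C6 rises to a double bond. The product therefore holds a cyclohexene in which the fluorine stays on C6 and the acyl group hangs on C5, which is attached to C9. At the saddle point the reacting atoms form a ring of six atoms, with the diene s-cis and the approach endo. Saddle point and minima on both sides were optimised at B3LYP-D3(BJ)/def2-SVP in the gas phase; every other level below is a single point on those structures.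

Questions to keep open while reading on: how high is the barrier, and by how much does the number differ when the level is exchanged?

Convention for these notes: energies are given in electronic energy at B3LYP-D3(BJ)/def2-SVP in the gas phase, unless something else is named, and a barrier is counted from the separated molecules.

Shifts come next, one level at a time. Same basis set, other treatment: in electronic energy in the gas phase, the change from B3LYP-D3(BJ)/def2-SVP to B3LYP/def2-SVP//B3LYP-D3(BJ)/def2-SVP raises the barrier, counted from the separated molecules, by 9.8 kcal/mol. With the other basis set, in electronic energy in the gas phase, the change from B3LYP-D3(BJ)/def2-SVP to B3LYP-D3(BJ)/6-31G(d)//B3LYP-D3(BJ)/def2-SVP moves the barrier, counted from the separated molecules, by 0.4 kcal/mol, which counts as about the same. Next level: in electronic energy in the gas phase, the change from B3LYP-D3(BJ)/def2-SVP to M06-2X/def2-TZVP//B3LYP-D3(BJ)/def2-SVP raises the barrier, counted from the separated molecules, by 5.5 kcal/mol. And for the remaining one, in electronic energy in the gas phase, the change from B3LYP-D3(BJ)/def2-SVP to PBE0-D3(BJ)/def2-TZVP//B3LYP-D3(BJ)/def2-SVP moves the barrier, counted from the separated molecules, by 0.3 kcal/mol, which counts as about the same.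

Now the barriers themselves, in that order of levels: the barrier in electronic energy above the separated molecules in the gas phase, always with the saddle point and the minima on both sides as optimised at B3LYP-D3(BJ)/def2-SVP, comes to 9.2 kcal/mol at B3LYP-D3(BJ)/def2-SVP, 19.0 kcal/mol at B3LYP/def2-SVP, 8.9 kcal/mol at B3LYP-D3(BJ)/6-31G(d), 14.8 kcal/mol at M06-2X/def2-TZVP and 9.6 kcal/mol at PBE0-D3(BJ)/def2-TZVP.

How does the energy of the whole reaction come out? At the geometry's own level the computed result is a -46.2 kcal/mol reaction energy in electronic energy between the separate, relaxed molecules of the two sides at B3LYP-D3(BJ)/def2-SVP in the gas phase. The first single point yields a -39.0 kcal/mol reaction energy in electronic energy between the separate, relaxed molecules of the two sides at B3LYP/def2-SVP//B3LYP-D3(BJ)/def2-SVP in the gas phase. The second has a -46.3 kcal/mol reaction energy in electronic energy between the separate, relaxed molecules of the two sides at B3LYP-D3(BJ)/6-31G(d)//B3LYP-D3(BJ)/def2-SVP in the gas phase. Next stands a -45.9 kcal/mol reaction energy in electronic energy between the separate, relaxed molecules of the two sides at M06-2X/def2-TZVP//B3LYP-D3(BJ)/def2-SVP in the gas phase. The list closes with a -51.3 kcal/mol reaction energy in electronic energy between the separate, relaxed molecules of the two sides at PBE0-D3(BJ)/def2-TZVP//B3LYP-D3(BJ)/def2-SVP in the gas phase.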